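Start at the ethyl group of the ester and walk inward along the drawing: `CCOC(=O)c1c(=O)n(CC)c2ncccc2[c:6]1[NH:5][C:2](=[O:1])[C:4](F)(F)[F:7]`. The ester carbon sits on a ring that also holds a ring carbonyl and a ring nitrogen with its own ethyl group, and that ring is fused to a pyridine ring. Beside the ester carbon lies C6, the ring carbon that carries N5. From N5 the chain runs to C2, which holds O1 and C4, and C4 carries the fluorines, F7 among them. The moving part is C2-N5.

No bond forms or breaks: this is a turn about the bond from carbon to nitrogen in an N-aryl amide. Besides C6 and C2, N5 carries H5, and the turn is best read against O1. Both energies and geometries rest on a neural network potential, OrbMol v2.

The forecaster read the start as the less favourable cis amide, with C6 beside the trifluoromethyl group, and the end as the usual trans form. It took the ring, pinned between the ester and the peri hydrogen of the fused ring, to stand nearly perpendicular to the amide plane in both forms, leaving the nitrogen's lone pair to the carbonyl. The electron-withdrawing trifluoroacetyl group, it reasoned, strengthened that resonance further. It placed the end clearly lower, as the ring left the trifluoromethyl group and, it mistakenly thought, the carbonyl and nitrogen-hydrogen dipoles came to oppose each other (in a trans amide they reinforce each other), with perhaps a weak contact between hydrogen and fluorine. The ester carbonyl could accept a hydrogen bond in either form, and the forecaster set that aside. For the barrier it weighed the strong acceptor against the loss from the aryl substituent, then counted the climb from the higher cis form as the shorter one. At the saddle it pictured resonance gone and the nitrogen pyramidalizing, with the axis stretching toward a single bond.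

Here is what the calculation found. The zero is the starting form, in gas-phase electronic energy. The path begins with a climb of 9.2 kcal/mol to the saddle point. The path was followed from one initial conformer. The forecast of 13.0 kcal/mol for the barrier came out 3.8 kcal/mol too high. The second minimum sits 5.2 kcal/mol below the first. The same path holds a return barrier of 14.4 kcal/mol. On the end minus the start the forecaster offered -5.0 kcal/mol, which is 0.2 kcal/mol too high.

Now follow the atoms through the turn. H5 and C6 trade places: H5 is on the side of O1 before the turn, C6 after the turn. The torsion angle O1-C2-N5-H5 is about 20° before the turn, 119° in the transition structure and about -165° after the turn. Before the turn the dihedral angle O1-C2-N5-C6 is about 180°, at the saddle point -112°, after the turn about -10°. At the saddle point both groups on N5 lean away from O1, one on each face of the carbonyl plane. Then take the bonds. C2-N5 passes from 1.37 Å before the turn to 1.42 Å at the transition state and to 1.36 Å after the turn. On the axis at the saddle point the forecaster offered 1.43 Å, which is 0.01 Å too long. The sum of the three bond angles at N5 reads about 340° at the saddle, against 357° before the turn and 355° after the turn. C2-O1 goes from 1.20 Å through 1.19 Å at the transition state to 1.20 Å. The potential was built to copy ωB97M-V in def2-TZVPD. C2-C4 turns as well on the way. Before the turn the torsion N5-C2-C4-F7 is about 25°, at the transition state 50°, after the turn about 10°. Only one of the two ways over the top was followed.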